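What stands on the reacting atoms in `CC[C@@H:7]([CH2:4]CC#N)[N+:2](C)(C)[O-:3]>>CC/[CH:7]=[CH:4]\CC#N.C[N:2](C)[OH:3]`? C7 carries an ethyl group and N2, and N2 bears two methyl groups and O3, with a formal positive charge on N2 and a formal negative charge on O3. C4 is bonded to C7 and carries H4, a second hydrogen and a methylene group that bears the cyano group. Comparing the two sides, H4-O3 forms, H4-C4 and C7-N2 break, and C4-C7 rises to a double bond. As drawn, from left to right, this step is a Cope elimination.

What could be foreseen from this alone? The forecaster pictured a single concerted motion through a compact cyclic transition state. The forecaster reasoned that the cyano group should exert a mild pull at most and should neither acidify H4 nor support the new alkene. The forecaster expected a barrier set by that cyclic motion alone. The forecaster reasoned that the step would trade a carbon-nitrogen and a carbon-hydrogen bond for a carbon-carbon pi bond and an oxygen-hydrogen bond. The forecaster thought that losing the charge separation should stabilise the products, and it expected the step to release energy.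

Before any number, what exactly is being counted? What follows is electronic energy at ωB97M-V/def2-TZVP on geometries from B3LYP-D3(BJ)/def2-SVP in the gas phase, with each barrier counted from the reactant at its lowest located minimum, wherever nothing else is named. The calculation finds a barrier of 26.1 kcal/mol in electronic energy above the reactant at its lowest located minimum at ωB97M-V/def2-TZVP//B3LYP-D3(BJ)/def2-SVP in the gas phase. The blind forecast of 30.0 kcal/mol for the barrier in electronic energy above the reactant at its lowest located minimum at ωB97M-V/def2-TZVP//B3LYP-D3(BJ)/def2-SVP in the gas phase proved 3.9 kcal/mol too high.

Does the count depend on where it starts? The path offers a second starting point, and it yields a barrier of 22.1 kcal/mol in electronic energy above the minimum at the reactant end of the path at ωB97M-V/def2-TZVP//B3LYP-D3(BJ)/def2-SVP in the gas phase.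

What happens when the same geometries are handed to other levels? The barrier in electronic energy above the reactant at its lowest located minimum in the gas phase, always with the saddle point and the minima on both sides as optimised at B3LYP-D3(BJ)/def2-SVP, comes to 16.1 kcal/mol at B3LYP-D3(BJ)/def2-SVP, 24.9 kcal/mol at ωB97X-D/6-311+G(d,p), 20.3 kcal/mol at ωB97X-D/def2-SVP and 26.1 kcal/mol at ωB97M-V/def2-TZVP. How large is each shift from the level of the geometries? Set against B3LYP-D3(BJ)/def2-SVP, ωB97X-D/def2-SVP//B3LYP-D3(BJ)/def2-SVP raises the barrier, counted from the reactant at its lowest located minimum, by 4.2 kcal/mol; both barriers are in electronic energy in the gas phase. With the other basis set, the answer reads differently: set against B3LYP-D3(BJ)/def2-SVP, ωB97X-D/6-311+G(d,p)//B3LYP-D3(BJ)/def2-SVP raises the barrier, counted from the reactant at its lowest located minimum, by 8.8 kcal/mol; both barriers are in electronic energy in the gas phase.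

What is left to ask before the end of the path? At B3LYP-D3(BJ)/def2-SVP, in electronic energy, a conductor-like polarizable continuum model of acetonitrile in place of the gas phase raises the barrier, counted from the reactant at its lowest located minimum, by 5.6 kcal/mol. At B3LYP-D3(BJ)/def2-SVP, in electronic energy, the SMD (solvation model based on density) continuum model of acetonitrile in place of the gas phase raises the barrier, counted from the reactant at its lowest located minimum, by 4.5 kcal/mol. At B3LYP-D3(BJ)/def2-SVP, in electronic energy, a conductor-like polarizable continuum model of toluene in place of the gas phase raises the barrier, counted from the reactant at its lowest located minimum, by 3.1 kcal/mol. At B3LYP-D3(BJ)/def2-SVP, in electronic energy, the SMD (solvation model based on density) continuum model of toluene in place of the gas phase raises the barrier, counted from the reactant at its lowest located minimum, by 2.0 kcal/mol.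

Where does the step lead? The path ends with a reaction energy of -1.2 kcal/mol in electronic energy between the minima at the two ends of the path at ωB97M-V/def2-TZVP//B3LYP-D3(BJ)/def2-SVP in the gas phase. The same two minima show a reaction energy of -4.7 kcal/mol in electronic energy between the minima at the two ends of the path at B3LYP-D3(BJ)/def2-SVP in the gas phase. A further count yields a reaction energy of 7.9 kcal/mol in electronic energy between the separate, relaxed molecules of the two sides at ωB97M-V/def2-TZVP//B3LYP-D3(BJ)/def2-SVP in the gas phase. The blind forecast of -5.0 kcal/mol for the reaction energy in electronic energy between the separate, relaxed molecules of the two sides at ωB97M-V/def2-TZVP//B3LYP-D3(BJ)/def2-SVP in the gas phase proved 12.9 kcal/mol too low.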